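Let us start at the reactant end, with every bond still as drawn. On the board we have `[H]/N=[C:1]1/C[CH:5]=[C:7](C)[O:6]1`, a ring of five atoms. O6 sits in that ring between C1 and C7. C1 carries the exocyclic imine nitrogen. C7 carries a methyl group and is doubly bonded to C5. A methylene carbon links C5 back to C1 and closes the ring.

The product is `[H]/N=[C:1]1/C[C@H:5]1[C:7](C)=[O:6]`. Here C1, the methylene carbon and C5 make a ring of three atoms, and C7 hangs outside it as the carbon of an acetyl group. Reading one drawing against the other gives us four changes. C1-O6 breaks. C1-C5 forms. C7-O6 rises to a double bond. C7-C5 drops to a single bond. The four reacting atoms C1, C5, C7 and O6 form a ring of four atoms at the transition state, so C1 passes from one terminus of the three-atom unit made of O6, C7 and C5 to the other.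

What do we want to know? Which of the two bonds at C1 changes ahead of the other, or do they move as a pair? Where on the path does the top of the climb lie? And how high is it?

We need two conventions on the board. For the bonds, by bond order is meant the Wiberg bond order in the IAO basis, by charge the IAO charge. For the energies, barriers are counted from the minimum at the reactant end of the path; unless something else is named they are given in electronic energy, in the gas phase, at B3LYP-D3(BJ)/def2-SVP.

Now we walk along the path and keep our eyes on C1 and its two partners, the oxygen it holds and the carbon it is to reach. The calculation gives us a place to stop and look: at 24% of the stretch of the path in which the bonds change the electronic energy at B3LYP-D3(BJ)/def2-SVP in the gas phase is 36.0 kcal/mol above the minimum at the reactant end of the path, with C1-C5 at 2.25 Å (bond order 0.04), C1-O6 at 1.84 Å (0.60).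

Next we ask where the summit is. According to the calculation, the transition state comes at 61% of the stretch of the path in which the bonds change. How far apart does C1 stand from O6 and from C5 on that summit? The calculation places us there: at 61% of the stretch of the path in which the bonds change the electronic energy at B3LYP-D3(BJ)/def2-SVP in the gas phase is 55.4 kcal/mol above the minimum at the reactant end of the path, with C1-C5 at 2.13 Å (bond order 0.28), C1-O6 at 2.40 Å (0.13).

How high is that, stated as a barrier? The path's own level gives a 55.4 kcal/mol barrier in electronic energy above the minimum at the reactant end of the path at B3LYP-D3(BJ)/def2-SVP in the gas phase. A single-point energy on the same geometries gives a 57.7 kcal/mol barrier in electronic energy above the minimum at the reactant end of the path at ωB97M-V/def2-TZVP//B3LYP-D3(BJ)/def2-SVP in the gas phase.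

We go on past the summit, toward the product end, and again look at the same two distances around C1. The three-membered ring is what we want to see now, and with it the position of the oxygen. In the calculation, at 98% of the stretch of the path in which the bonds change the electronic energy at B3LYP-D3(BJ)/def2-SVP in the gas phase is 39.1 kcal/mol above the minimum at the reactant end of the path, with C1-C5 at 1.64 Å (bond order 0.80), C1-O6 at 2.58 Å (0.04).

That leaves the question of sequence for the two bonds at C1. Do they change as a pair or one after the other? The calculation locates each change on the path: C1-O6 is half changed at 32% of the stretch of the path in which the bonds change, and C1-C5 is half changed at 75% of that stretch. On the shape of the whole event, along the path the bonds change in one stage. As for the sequence within it, along the path C1-C5 lags behind C1-O6.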